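As drawn, the diazo compound `CC[C:4](C)=[N+:6]=[N-:1]` carries an ethyl and a methyl group on C4, which is doubly bonded to N6, with N1 at the open end of the chain. In the acrylate `[CH2:9]=[CH:3]C(=O)OC` the methyl ester group sits on C3, and C9 is an unsubstituted methylene end. Two bonds form, C4-C9 and N1-C3, and the product `CC[C@:4]1(C)[CH2:9][C@H:3](C(=O)OC)[N:1]=[N:6]1` is a ring of five atoms in which C4 is a quaternary carbon. The saddle point is the one in which the ester carbonyl group is s-cis to the reacting double bond of the acrylate.

The forecaster reasoned that the two alkyl groups on C4 would make the diazo carbon more nucleophilic. It reasoned that the same groups would also hamper the approach to C9. The ester group was expected to stay conjugated with negative charge developing at C3 and thereby to stabilise the transition state. For the reaction energy, the forecaster argued that two pi bonds would be traded for two sigma bonds from a high-energy dipole, and it thought that the quaternary centre and the ring would temper the release.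

A convention is needed at this point: unless something else is named, an energy here is an electronic energy at ωB97M-V/def2-TZVP on geometries from B3LYP-D3(BJ)/def2-SVP in the gas phase, and a barrier is counted from the separated molecules. For this saddle point the calculation finds a barrier of 3.3 kcal/mol in electronic energy above the separated molecules at ωB97M-V/def2-TZVP//B3LYP-D3(BJ)/def2-SVP in the gas phase. The blind forecast of 11.0 kcal/mol for the barrier in electronic energy above the separated molecules at ωB97M-V/def2-TZVP//B3LYP-D3(BJ)/def2-SVP in the gas phase was 7.7 kcal/mol too high. The two sides of the reaction are separated by a reaction energy of -41.8 kcal/mol in electronic energy between the separate, relaxed molecules of the two sides at ωB97M-V/def2-TZVP//B3LYP-D3(BJ)/def2-SVP in the gas phase. On that quantity, the blind forecast of -36.0 kcal/mol for the reaction energy in electronic energy between the separate, relaxed molecules of the two sides at ωB97M-V/def2-TZVP//B3LYP-D3(BJ)/def2-SVP in the gas phase was 5.8 kcal/mol too high.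

The same saddle point can be quoted in other kinds of energy. With vibrational zero points included, one obtains a barrier of 4.9 kcal/mol in electronic energy with zero-point energy above the separated molecules at ωB97M-V/def2-TZVP//B3LYP-D3(BJ)/def2-SVP in the gas phase. The thermal step comes next, and going from electronic energy to enthalpy at B3LYP-D3(BJ)/def2-SVP in the gas phase moves the barrier, counted from the separated molecules, by 0.8 kcal/mol, which counts as about the same. Here going from electronic energy to free energy (harmonic, 1 atm) at B3LYP-D3(BJ)/def2-SVP in the gas phase raises the barrier, counted from the separated molecules, by 15.6 kcal/mol, and the result is a barrier of 18.8 kcal/mol in free energy (harmonic, 1 atm) above the separated molecules at ωB97M-V/def2-TZVP//B3LYP-D3(BJ)/def2-SVP in the gas phase. The free energy of activation is the difference in free energy between the transition state and the chosen reference at a stated temperature and standard state, and it is the quantity that enters a rate expression. Treating the low modes differently yields a barrier of 19.1 kcal/mol in free energy (low modes after Grimme, 1 atm) above the separated molecules at ωB97M-V/def2-TZVP//B3LYP-D3(BJ)/def2-SVP in the gas phase. Changing the standard state as well leaves a barrier of 17.2 kcal/mol in free energy (low modes after Grimme, 1 M) above the separated molecules at ωB97M-V/def2-TZVP//B3LYP-D3(BJ)/def2-SVP in the gas phase.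

The level of theory remains to be varied on fixed geometries: the barrier in electronic energy above the separated molecules in the gas phase, always with the saddle point and the minima on both sides as optimised at B3LYP-D3(BJ)/def2-SVP, comes to -0.6 kcal/mol at B3LYP-D3(BJ)/def2-SVP, 1.3 kcal/mol at M06-2X/6-31G(d), 3.0 kcal/mol at ωB97X-D/6-311+G(d,p), 2.4 kcal/mol at ωB97X-D/def2-SVP and 3.3 kcal/mol at ωB97M-V/def2-TZVP.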